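How high is the barrier when an aromatic ring has to swing past its neighbour? The step, each time, is a rotation about the bond that joins two aromatic rings, through the plane. We turn to the board and draw three molecules, each with a benzene ring attached to a heterocycle. The origin of both energies and geometries is a neural network potential, OrbMol v2.

We begin with case A, `c1c[c:4]([c:2]([cH:7]c1)-[c:1]1[c:3]([C:6](OCC)=O)nc(C2CCCCC2)[s:8]1)C#N`, a thiazole with a cyclohexyl group on the carbon between sulfur and nitrogen. Its acyl carbon, C6, belongs to an ethyl ester, and the benzene ring attached at C1 is a benzonitrile. Around C1-C2 of case A, C3 bears an acyl carbon, S8 is bare, C4 bears a cyano group and C7 bears a hydrogen. Going through the plane brings C3 of case A past C7 and S8 past C4. Where C3 of case A passes C7, C6···H7 closes to 2.23 Å at the saddle point. At the transition state the twist about C1-C2 of case A comes to 1°; it is about 60° in the form it leaves and about 80° in the form it reaches. C6-C3 of case A turns as well on the way.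

Next comes case B, `C([c:11]1[c:9](-[c:15]2[c:12](c(cc[cH:14]2)O)[OH:13])[n:10]c(SC)n(C)c1=O)#N`, a pyrimidinone with a methylthio group on the carbon attached to N10 and a methyl group on the ring nitrogen beside the carbonyl. Its benzene ring carries a second hydroxy group on the carbon next to C12, and H13 sits on the oxygen attached to C12. Around C15-C9 of case B, C14 bears a hydrogen, C12 bears a hydroxy group, N10 is bare and C11 bears a cyano group. In the flat form of case B C12 lines up with N10, and C14 with C11. Where C12 of case B passes N10, the nearest approach is H13···N10 at 1.65 Å. The angle between the two ring planes of case B reads 0° at the saddle point, against about 30° in the form it leaves and about 30° in the form it reaches.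

Last comes case C, `s1[c:19]([C:23](OCC)=[O:18])[c:17](-[c:22]2[c:16](cc(O)c[cH:20]2)O)[c:24](C#N)c1SC(C)C`, a thiophene with an isopropylthio group on the carbon between sulfur and C24. Its acyl carbon, C23, belongs to an ethyl ester with O18 as the carbonyl oxygen, and its benzene ring carries a second hydroxy group, with a single ring carbon between it and C16. Around C17-C22 of case C, C24 bears a cyano group, C19 bears an acyl carbon, C20 bears a hydrogen and C16 bears a hydroxy group. At the transition state C19 of case C faces C20 and C24 faces C16. On the edge where C19 of case C faces C20, the closest contact at the transition state is O18···H20 at 2.18 Å. In the form it leaves the twist about C17-C22 of case C is about 60°, at the saddle point 3°, in the form it reaches about 60°. A turn about C23-C19 of case C comes with the motion.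

With all three on the board, how do the barriers rank? Counting starts at the starting minimum, with gas-phase electronic energy. The calculation returns a saddle point 1.6 kcal/mol above the start for case B and a saddle point 7.8 kcal/mol above the start for case A. Beside these we write a 19.0 kcal/mol barrier for case C. A single starting conformer stands behind each barrier. The end minus the start of case B is 0.0 kcal/mol, too little to call one the lower. End minus start of case A is 0.9 kcal/mol, too little to call one the lower. End minus start of case C is 0.5 kcal/mol, too little to call one the lower. We now read the three entries in sequence. The barriers rise in the order case B, case A, case C. A cyclohexyl group sits on case A, a methylthio group on case B and an isopropylthio group on case C. These molecules differ in more than the groups beside the axis. For the method behind the numbers, a single line is enough. The potential was trained to match ωB97M-V/def2-TZVPD. We leave the board with a last note. One transition state was computed in each molecule, and others may exist.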